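`C/[CH:6]=[CH:5]/[CH2:3][SiH2:9]C1CCCC1`

A cyclopentyl ring and two hydrogens sit on the silicon atom Si9 in both structures of `C/[CH:6]=[CH:5]/[CH2:3][SiH2:9]C1CCCC1>>C[C@H:6]([CH:5]=[CH2:3])[SiH2:9]C1CCCC1`. The step drawn here, read from left to right, is a 1,3-silyl shift of an allylsilane.

The left side is `C/[CH:6]=[CH:5]/[CH2:3][SiH2:9]C1CCCC1`. Read along the chain from silicon: Si9 is bonded to C3, a carbon with two hydrogens and no multiple bond. Next to C3 stands C5, with one hydrogen. C5 is joined by a double bond to C6, and C6 carries one hydrogen and a methyl group. The double bond is drawn trans, with C3 and the methyl group on opposite sides of it. The cyclopentyl ring is a saturated ring of five carbons, attached to silicon through one of them, with no substituent of its own.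

The atoms that take part are silicon and the three carbons of the allyl unit, C3, C5 and C6. Four bonds change among them. Si9-C6 forms. Si9-C3 breaks. C3-C5 rises to a double bond. C5-C6 drops to a single bond. Each of the three carbons keeps the hydrogens it has on the left, and the methyl group stays on C6. The two hydrogens on silicon and the cyclopentyl ring keep their bonds to Si9.

The right side is `[CH2:3]=[CH:5][C@@H:6](C)[SiH2:9]C1CCCC1`, and what is new in it is a terminal alkene, with C3 as its methylene end, and a stereocentre at C6, which now bears silicon, methyl, hydrogen and the vinyl group, drawn as a single enantiomer.

In this class one molecule passes through the saddle point; level, geometries and harmonic frequencies: B3LYP-D3(BJ)/def2-SVP, gas phase; both barriers count from the reactant at its lowest located minimum. Zero-point energy is what a molecule's vibrations keep at absolute zero; a barrier takes in its change from starting point to saddle point. 49.6 kcal/mol in electronic energy, 48.5 kcal/mol with zero-point energy: a correction of -1.1 kcal/mol. Four in five of 145 counted reactions of the class show a correction from -1.3 kcal/mol to -0.9 kcal/mol, median -1.1 kcal/mol. For a further reaction of the class: its electronic barrier less 1.1 kcal/mol, margin 0.2 kcal/mol: enough in at least four of five counted reactions. 49.6 kcal/mol less 1.1 kcal/mol leaves 48.5 kcal/mol; computed: 48.5 kcal/mol; the gap, 0.0 kcal/mol, lies inside the margin.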